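`CO[C:4]1=[CH:1][CH:9]=[CH:8][C@@H:6]1[SiH3:2]>>CO[C:4]1([SiH3:2])[CH:1]=[CH:9][CH:8]=[CH:6]1`

`CC(C)O[C:4]1=[CH:1][CH:9]=[CH:8][C@H:6]1[SiH3:2]>>CC(C)O[C:4]1([SiH3:2])[CH:1]=[CH:9][CH:8]=[CH:6]1`

Taken from left to right as drawn, the one reaction is a [1,5]-sigmatropic shift of a silyl group around a cyclopentadiene ring and so is the other.

Single change between the two structures: the group on C4 is methoxy in the methoxy member and isopropoxy in the isopropoxy member. The rest of this note goes for both members alike. Left-hand side: a cyclopentadiene ring carrying the alkoxy group on C4 and the silyl group, through Si2, on the neighbouring ring carbon C6, which also has a hydrogen. C6 is the saturated ring carbon here. Right-hand side: again a cyclopentadiene ring, now with the alkoxy group and the silyl group on the same carbon, C4, which has become the saturated ring carbon. Si2-C4 forms and Si2-C6 breaks. Inside the ring, C1-C9 rises to a double bond and C6-C8 rises to a double bond, while C4-C1 drops to a single bond and C9-C8 drops to a single bond. Where the changed group sits: its oxygen is bonded to C4 on both sides, right on an atom whose bonds change. On the left, C4 is a double-bonded ring carbon next to the silicon-bearing C6; on the right, C4 bears silicon itself. The alkyl part beyond the oxygen is further off.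

In the solvent model no structure is relaxed again: reactants and products stand as optimised in the gas phase; reaction energies are ranked with their signs, the more negative being the lower, and not ranked at 1.0 kcal/mol or less apart; what is compared throughout is the electronic reaction energy at B3LYP-D3(BJ)/def2-SVP; both reaction energies are defined alike: the difference between the reactant and the product, each at its lowest located minimum, with the left-hand side subtracted.

The methoxy member has a reaction energy of 14.8 kcal/mol in the gas phase, the isopropoxy member one of 11.6 kcal/mol: the isopropoxy member is lower in reaction energy by 3.2 kcal/mol.

Taken in a conductor-like polarizable continuum model of toluene, the reaction energy is 14.8 kcal/mol in the methoxy member's case and 11.9 kcal/mol in the isopropoxy member's; the two differ by 2.9 kcal/mol, with the isopropoxy member the lower.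

The isopropoxy member's reaction energy less the methoxy member's equals the energy of an exchange on paper, in which the isopropoxy member's reaction runs forwards and the methoxy member's backwards.

On going from the gas phase to the conductor-like model of toluene the reaction energy of the methoxy member shifts by 0.0 kcal/mol, the one of the isopropoxy member by +0.3 kcal/mol; with its sign, the difference is -3.2 kcal/mol before and -2.9 kcal/mol after the change, 0.3 kcal/mol apart.

For 127 pairs from 106 reactions of the class, signs aside, the median is 0.1 kcal/mol for a reaction energy's shift and 0.2 kcal/mol for a difference's change, and 0.3 kcal/mol bounds the change in eight pairs out of ten; ranking is possible in the gas phase for 108 pairs: in the conductor-like model of toluene the ranking comes out the same in 105, opposite in none, too close to call in 3; this pair was itself counted.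

For one more pair from the class, carry the difference in the gas phase over unchanged; eight times out of ten the difference in the conductor-like model of toluene lies within 0.3 kcal/mol of that; in 105 of the 108 ranked pairs the lower member stays the same; here the difference is no steadier than a single reaction energy, whose median shift is 0.1 kcal/mol against 0.2 kcal/mol; the counts compare one setting with the other and give no verdict on the continuum model.

The rule, applied to this pair, misses by 0.3 kcal/mol, within the 0.3 kcal/mol allowed; and the isopropoxy member keeps the lower reaction energy from the gas phase to the conductor-like model of toluene.

How often such an estimate holds was counted on some computed cases of the class; for further cases it may hold less often.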